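`CC[C:3](COC/[CH:7]=[CH:9]/[CH:2]=[CH2:5])=[CH2:6]`

I read the groups off the drawing. C3 carries an ethyl group. C3 also carries a chain of methylene, oxygen and methylene that runs over to C7. C3 is doubly bonded to C6, a bare methylene end. C7 is doubly bonded to C9, C9 is singly bonded to C2, and C2 is doubly bonded to C5, a second bare methylene end. The reaction as drawn is `CC[C:3](COC/[CH:7]=[CH:9]/[CH:2]=[CH2:5])=[CH2:6]>>CC[C@:3]12COC[C@H:7]1[CH:9]=[CH:2][CH2:5][CH2:6]2`.

The step drawn here, read from left to right, is an intramolecular Diels-Alder reaction.

Now the bonds. C5-C6 forms. C7-C3 forms. C6-C3 drops to a single bond. C9-C7 and C5-C2 drop to single bonds. C2-C9 rises to a double bond. The product holds a five-membered ring with the oxygen in it, fused to a six-membered ring. The ethyl group stays on C3, at the ring fusion. At the saddle point the ring fusion is cis.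

What would one expect from these structures? The forecaster reasoned that with no activating group on either partner the two bonds should form in one concerted event. It reasoned that the barrier should be that of an unactivated thermal reaction, lowered somewhat by the tether. The forecaster reasoned that the tether would pull C7 and C3 toward each other. It judged that the new quaternary center at C3 would cost more, and that C5-C6 should change before C7-C3. The forecaster expected a central transition state, since the reaction should release energy yet must build two rings.

Now I walk the path. I fix the conventions here. Unless the sentence names something else, read every energy as electronic energy at B3LYP-D3(BJ)/def2-SVP in the gas phase and every barrier as measured from the minimum at the reactant end of the path. By bond order is meant the Wiberg bond order in the IAO basis, by charge the IAO charge.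

I look at C5-C6 and C7-C3. The point at 4% of the stretch of the path in which the bonds change has an electronic energy at B3LYP-D3(BJ)/def2-SVP in the gas phase of 9.3 kcal/mol above the minimum at the reactant end of the path, with 2.68 Å for C5-C6 (bond order 0.07), 2.66 Å for C7-C3 (0.05).

Where does the transition state lie? 44% of the stretch of the path in which the bonds change lies before the transition state.

How far have the forming bonds come there? The blind forecast that the transition state would be central does not hold: early or late is judged here by the bond orders: on average the two forming bonds have come 35% of their way at the transition state (early under 40%, late over 60%), which makes it early; the place on the way, in per cent of the stretch, is a second measure.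

Next I commit to the height of the saddle. The calculation returns a 23.2 kcal/mol barrier at ωB97M-V/def2-TZVP//B3LYP-D3(BJ)/def2-SVP in the gas phase, in electronic energy, above the minimum at the reactant end of the path. Beside it stands an 18.2 kcal/mol barrier at B3LYP-D3(BJ)/def2-SVP in the gas phase, in electronic energy, above the minimum at the reactant end of the path. The blind forecast of 25.0 kcal/mol for the barrier in electronic energy above the minimum at the reactant end of the path at B3LYP-D3(BJ)/def2-SVP in the gas phase was 6.8 kcal/mol too high.

Do C5-C6 and C7-C3 change in one go or one after the other? C5-C6 reaches half of its change at 49% of the stretch of the path in which the bonds change, and C7-C3 reaches half of its change at 57% of that stretch. On the sequence, the blind forecast that C5-C6 would change before C7-C3 along the path has the numbers leaning in its favor: they put C5-C6 ahead, though not by enough on every measure for a firm call. As for the profile, the forecast that the path would run in one stage holds: along the path the bonds change in one stage.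

Back to C5-C6 and C7-C3. The point at 50% of the stretch of the path in which the bonds change has an electronic energy at B3LYP-D3(BJ)/def2-SVP in the gas phase of 17.6 kcal/mol above the minimum at the reactant end of the path, with 2.10 Å for C5-C6 (bond order 0.52), 2.28 Å for C7-C3 (0.38).

From the point at 50% of that stretch the energy has 56.2 kcal/mol yet to fall to the minimum at the product end of the path. The calculation gives a reaction energy of -38.6 kcal/mol at B3LYP-D3(BJ)/def2-SVP in the gas phase, in electronic energy, between the minima at the two ends of the path.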